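`N#C/[CH:7]=[CH:4]\[CH:2]=[CH2:8].N#C/[CH:6]=[CH:3]/Cl`

Two bonds have to be made: C8-C6 forms and C7-C3 forms. They join the diene `[CH2:8]=[CH:2]/[CH:4]=[CH:7]\C#N` to the alkene `N#C/[CH:6]=[CH:3]/Cl`. No bond is broken outright. In the drawn structures C8-C2 drops to a single bond, C4-C7 drops to a single bond and C6-C3 drops to a single bond, while C2-C4 rises to a double bond. The product `N#C[C@@H]1CC=C[C@H](C#N)[C@H]1Cl` is a six-membered carbocycle that carries two cyano groups and one chlorine atom.

What does the saddle point look like? The reacting atoms form a ring of six atoms there, and its shape is exo. This structure, like the minima on both sides of it, was optimised at B3LYP-D3(BJ)/def2-SVP; every other level named below is a single point on those structures.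

How high is the climb? A convention is needed before any energy: barriers are counted from the separated molecules; unless something else is named they are given in electronic energy, in the gas phase, at B3LYP-D3(BJ)/def2-SVP. For this cycloaddition the geometry's own level gives a barrier of 19.1 kcal/mol in electronic energy above the separated molecules at B3LYP-D3(BJ)/def2-SVP in the gas phase.

What do the other levels make of the same saddle point? With the same functional name and another basis set, the result is a barrier of 30.5 kcal/mol in electronic energy above the separated molecules at B3LYP/6-31G(d)//B3LYP-D3(BJ)/def2-SVP in the gas phase. Next comes a barrier of 22.9 kcal/mol in electronic energy above the separated molecules at B3LYP-D3(BJ)/def2-TZVP//B3LYP-D3(BJ)/def2-SVP in the gas phase. The calculation then finds a barrier of 21.9 kcal/mol in electronic energy above the separated molecules at M06-2X/6-311+G(d,p)//B3LYP-D3(BJ)/def2-SVP in the gas phase. Two levels remain: one yields a barrier of 17.4 kcal/mol in electronic energy above the separated molecules at PBE0-D3(BJ)/def2-SVP//B3LYP-D3(BJ)/def2-SVP in the gas phase, the other a barrier of 27.6 kcal/mol in electronic energy above the separated molecules at ωB97X-D/def2-TZVP//B3LYP-D3(BJ)/def2-SVP in the gas phase.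

How does each of these stand against the geometry's own level? Taken in the same order, in electronic energy in the gas phase, the change from B3LYP-D3(BJ)/def2-SVP to B3LYP/6-31G(d)//B3LYP-D3(BJ)/def2-SVP raises the barrier, counted from the separated molecules, by 11.4 kcal/mol. In electronic energy in the gas phase, the change from B3LYP-D3(BJ)/def2-SVP to B3LYP-D3(BJ)/def2-TZVP//B3LYP-D3(BJ)/def2-SVP raises the barrier, counted from the separated molecules, by 3.8 kcal/mol. In electronic energy in the gas phase, the change from B3LYP-D3(BJ)/def2-SVP to M06-2X/6-311+G(d,p)//B3LYP-D3(BJ)/def2-SVP raises the barrier, counted from the separated molecules, by 2.7 kcal/mol. In electronic energy in the gas phase, the change from B3LYP-D3(BJ)/def2-SVP to PBE0-D3(BJ)/def2-SVP//B3LYP-D3(BJ)/def2-SVP lowers the barrier, counted from the separated molecules, by 1.7 kcal/mol. In electronic energy in the gas phase, the change from B3LYP-D3(BJ)/def2-SVP to ωB97X-D/def2-TZVP//B3LYP-D3(BJ)/def2-SVP raises the barrier, counted from the separated molecules, by 8.5 kcal/mol.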